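Student: Here is a step, `COC(=O)[c:2]1[n:4][n:7][cH:3][n:9][n:11]1.CC(=O)[C:8]#[CH:6]>>COC(=O)[C@:2]12[N:4]=[N:7][C@H:3]([N:9]=[N:11]1)[CH:6]=[C:8]2C(C)=O`: which bonds have to be made and broken, and what margin do I keep on a further step like it?

Tutor: Two bonds have to be made, C2-C8 and C3-C6. As drawn, from left to right, this step is a Diels-Alder reaction of an azine with an alkyne.

No bond is lost outright in the drawing; the other changes are changes of bond order, and we come to them once both sides are clear. On the left stands `COC(=O)[c:2]1[n:4][n:7][cH:3][n:9][n:11]1`, a six-membered ring of two carbons and four nitrogens, read round as C2, N4, N7, C3, N9, N11. C2 and C3 face each other across this ring, and each has two nitrogen neighbours. C2 bears the methyl ester group and C3 bears a hydrogen. Its partner, `[CH:6]#[C:8]C(C)=O`, is an alkyne with a carbon-carbon triple bond between C8 and C6. C8 bears an acetyl group and C6 bears a hydrogen.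

On the right stands one molecule, `COC(=O)[C@:2]12[N:11]=[N:9][C@H:3]([CH:6]=[C:8]1C(C)=O)[N:7]=[N:4]2`, which holds the atoms of both reactants. C8-C6 drops to a double bond. C2-N4, C2-N11, N7-C3 and N9-C3 each drop to a single bond, while N4-N7 and N11-N9 each rise to a double bond. C2 and C3 are now bridgeheads, joined by three bridges of two atoms each: N4 and N7, N11 and N9, C8 and C6. C2 has four neighbours, namely N4, N11, C8 and the ester carbon, and C3 has N7, N9, C6 and its hydrogen.

Each reaction energy is taken between the separate, relaxed molecules of the two sides; electronic energies in the gas phase are used throughout; the two levels differ in how the energy is computed, not in the structures: the geometries are those of B3LYP-D3(BJ)/def2-SVP.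

At M06-2X/def2-TZVP this step's reaction energy is -43.3 kcal/mol; at ωB97M-V/def2-TZVP it is -45.6 kcal/mol: the reaction energy shifts by -2.3 kcal/mol.

For this class (182 counted steps), the shift has its median at -3.1 kcal/mol; -4.0 kcal/mol to -2.2 kcal/mol holds eight of ten; among those counted, this step lies inside that span.

Given a further step of the class, take 3.1 kcal/mol off its reaction energy at M06-2X/def2-TZVP to estimate the one at ωB97M-V/def2-TZVP, give or take 0.9 kcal/mol, that span's farthest reach from its median; what the margin covers is the shift's spread among the counted steps, not the error of either level.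

Applied to this step, the rule turns -43.3 kcal/mol into -46.4 kcal/mol (less 3.1 kcal/mol), against -45.6 kcal/mol at ωB97M-V/def2-TZVP, 0.8 kcal/mol away, inside the margin; if the 3.1 kcal/mol is left out, the gap comes to 2.3 kcal/mol.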